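On seeing `COC[CH2:8][OH:7].C/[N:6]=[CH:4]/CC(F)(F)F>>COC[CH:8]=[O:7].C[NH:6][CH2:4]CC(F)(F)F`, the forecaster thought of one cyclic motion that would carry two hydrogens across. The step drawn here, read from left to right, is an uncatalysed transfer of two hydrogens from an alcohol to an imine. Partner A is `COC[CH2:8][OH:7]`, which bears H7, H8, O7 and C8, and partner B is `C/[N:6]=[CH:4]/CC(F)(F)F`, which bears C4 and N6.

I read the drawing myself before going on. Partner A has a methoxymethyl group on C8. C8 carries H8 and O7, and O7 carries H7. Partner B has a double bond between C4 and N6. N6 bears a methyl group. C4 bears a methylene group, and that methylene bears the trifluoromethyl group. On the right stand `COC[CH:8]=[O:7]` and `C[NH:6][CH2:4]CC(F)(F)F`. In the first of these, C8 is double-bonded to O7. In the second, N6 bears the former H7 and C4 bears the former H8.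

So I can write down the changes. Two bonds break: H8-C8 and O7-H7. Two bonds form: H8-C4 and H7-N6. C8-O7 rises to a double bond. C4-N6 drops to a single bond. The atoms I need to watch are C8, H8, C4, N6, H7 and O7.

Now I follow the forecaster's line and add nothing to it. The forecaster reasoned that H8 should move as a hydride-like hydrogen from C8 to C4. It reasoned that H7 should move from O7 to N6 in the same event. The forecaster argued that the trifluoromethyl group should pull electron density from C4 and make it a better acceptor. It thought the methyl group on N6 would help the transfer of H7 a little. It judged that the methoxymethyl group would make the release of H8 slightly harder. The forecaster reasoned that a transfer with no catalyst and no metal should be costly. It pictured the moving hydrogen passing through an awkward, partly charge-separated arrangement. The forecaster argued that the two sides of the step should lie close in energy. It inferred that the transition state should be central. It expected H8 to stand roughly midway between C8 and C4. It expected H8-C4 to be somewhat stretched beyond a normal carbon-hydrogen bond. It expected O7-H7 to be only modestly stretched.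

That is the forecast. I turn to the calculation and take one question at a time.

Is there a real saddle point? The calculation locates one with a single imaginary frequency of 1037i cm-1. Along the path the bonds change in one stage.

I start with H7, the hydrogen on oxygen. The reactant has O7-H7 at 0.98 Å at the reactant end of the path. The optimised saddle point has O7-H7 at 1.37 Å at the transition state. The forecast of 1.15 Å for O7-H7 came out 0.22 Å too short. On the nitrogen side I read H7-N6 at 1.14 Å. The other end of the path has H7-N6 at 1.02 Å at the product end of the path.

Now H8, the hydrogen on carbon. The reactant has H8-C8 at 1.11 Å at the reactant end of the path. The saddle point has H8-C8 at 1.27 Å at the transition state. On the side of C4 I read H8-C4 at 1.53 Å. The forecast of 1.40 Å for H8-C4 came out 0.13 Å too short. The other end of the path has H8-C4 at 1.12 Å at the product end of the path.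

Lengths alone leave one question open. How far has each bond come? The charges are IAO charges and the bond orders are of Wiberg's kind, in the IAO basis, at B3LYP-D3(BJ)/def2-SVP. The bond order of H8-C4 at the transition state, 0.32, is smaller than that of H7-N6, 0.60. The bond order of O7-H7 at the transition state, 0.29, is smaller than that of H8-C8, 0.59. The two bonds between heavy atoms show a bond order of 1.29 for C8-O7 at the transition state and a bond order of 1.42 for C4-N6. In terms of progress, H8-C4 stands at 35% of its change in bond order, and H8-C8 stands at 37% of its change in bond order. On the other hydrogen, H7-N6 stands at 64% of its change in bond order, and O7-H7 stands at 65% of its change in bond order. The four forming and breaking bonds have made 50% of their change in bond order on average. The same structure has a synchronicity of 0.81 at the transition state. The blind forecast that the transition state would be central holds: the transition state is central.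

Energies are the last thing I take up. Energies are given in electronic energy at M06-2X/def2-TZVP//B3LYP-D3(BJ)/def2-SVP in the gas phase and a barrier is counted from the separated molecules, unless something else is named. The two sides of the step are separated by a reaction energy of 0.0 kcal/mol between the separate, relaxed molecules of the two sides, in electronic energy at M06-2X/def2-TZVP//B3LYP-D3(BJ)/def2-SVP in the gas phase.

Then the frontier orbitals of the two partners. The gap from the HOMO of partner B to the LUMO of partner A at B3LYP-D3(BJ)/def2-SVP, 8.5 eV, is larger than the gap from the HOMO of partner A to the LUMO of partner B at B3LYP-D3(BJ)/def2-SVP, 6.6 eV.

Then the cost of bending each partner into its saddle-point shape. The electronic distortion energy of partner B at B3LYP-D3(BJ)/def2-SVP in the gas phase, 10.2 kcal/mol, is smaller than that of partner A, 65.0 kcal/mol. The 65.0 kcal/mol of electronic energy to distort partner A, the 10.2 kcal/mol of electronic energy to distort partner B and the electronic interaction energy of -55.4 kcal/mol between them add up to the barrier of 19.8 kcal/mol in electronic energy above the separated molecules at B3LYP-D3(BJ)/def2-SVP in the gas phase.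

One number remains, the height of the step. The calculation gives a 31.2 kcal/mol barrier above the separated molecules, in electronic energy at M06-2X/def2-TZVP//B3LYP-D3(BJ)/def2-SVP in the gas phase. The blind forecast of 32.0 kcal/mol for the barrier in electronic energy above the separated molecules at M06-2X/def2-TZVP//B3LYP-D3(BJ)/def2-SVP in the gas phase came out 0.8 kcal/mol too high, which counts as a hit.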